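How high is the barrier for `C=C/[C:4](c1ccc(F)cc1)=[CH:9]\[CH:7]=[CH:2]/[CH3:5]>>C=C[C@@H:4](c1ccc(F)cc1)/[CH:9]=[CH:7]\[CH:2]=[CH2:5]`, and how far does that number differ from one level of theory to the next?

Let us begin with the bonds that have to be made and broken. H5-C4 forms and H5-C5 breaks. Now walk along the chain of carbons between those two ends. C5-C2 rises to a double bond, C2-C7 drops to a single bond, C7-C9 rises to a double bond, and C9-C4 drops to a single bond. Look at each end of that chain as drawn. C5 is a methyl carbon in the reactant and a methylene end in the product. C4 carries the fluorophenyl group and the vinyl group on both sides of the arrow, and in the product it also carries the former H5, which gives it four different substituents. The step drawn here, read from left to right, is a [1,5]-sigmatropic hydrogen shift.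

Your question now splits in two. How high does the saddle point of this shift stand above the reactant? And how much does the answer, together with the reaction energy, depend on the level used?

Here is how the numbers were obtained. The saddle point and the minima on both sides were optimised at B3LYP-D3(BJ)/def2-SVP, and every other level below is a single point on those structures. Barriers are counted from the reactant at its lowest located minimum; unless something else is named they are given in electronic energy, in the gas phase, at B3LYP-D3(BJ)/def2-SVP.

We start with the optimised structures themselves, where the calculation gives a barrier of 40.8 kcal/mol in electronic energy above the reactant at its lowest located minimum at B3LYP-D3(BJ)/def2-SVP in the gas phase. For the two ends of the step, it finds a reaction energy of 10.8 kcal/mol in electronic energy between the separate, relaxed molecules of the two sides at B3LYP-D3(BJ)/def2-SVP in the gas phase.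

What happens to these two figures once the dispersion term is left out? That single point yields a barrier of 43.7 kcal/mol in electronic energy above the reactant at its lowest located minimum at B3LYP/def2-SVP//B3LYP-D3(BJ)/def2-SVP in the gas phase. Its counterpart for the two ends of the step is a reaction energy of 11.1 kcal/mol in electronic energy between the separate, relaxed molecules of the two sides at B3LYP/def2-SVP//B3LYP-D3(BJ)/def2-SVP in the gas phase. Stated directly, at B3LYP-D3(BJ)/def2-SVP, in electronic energy, the D3(BJ) dispersion term lowers the barrier, counted from the reactant at its lowest located minimum, by 2.8 kcal/mol.

Next, put the dispersion term back and change only the basis set. Now the calculation arrives at a barrier of 42.1 kcal/mol in electronic energy above the reactant at its lowest located minimum at B3LYP-D3(BJ)/def2-TZVP//B3LYP-D3(BJ)/def2-SVP in the gas phase. The two ends of the step are separated by a reaction energy of 10.1 kcal/mol in electronic energy between the separate, relaxed molecules of the two sides at B3LYP-D3(BJ)/def2-TZVP//B3LYP-D3(BJ)/def2-SVP in the gas phase. Set against B3LYP-D3(BJ)/def2-SVP, B3LYP-D3(BJ)/def2-TZVP//B3LYP-D3(BJ)/def2-SVP raises the barrier, counted from the reactant at its lowest located minimum, by 1.2 kcal/mol, both in electronic energy in the gas phase.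

Then keep that basis set and change the functional. What does M06-2X/def2-TZVP say? This single point has a barrier of 43.0 kcal/mol in electronic energy above the reactant at its lowest located minimum at M06-2X/def2-TZVP//B3LYP-D3(BJ)/def2-SVP in the gas phase. Beside it stands a reaction energy of 8.5 kcal/mol in electronic energy between the separate, relaxed molecules of the two sides at M06-2X/def2-TZVP//B3LYP-D3(BJ)/def2-SVP in the gas phase. Set against B3LYP-D3(BJ)/def2-SVP, M06-2X/def2-TZVP//B3LYP-D3(BJ)/def2-SVP raises the barrier, counted from the reactant at its lowest located minimum, by 2.2 kcal/mol, both in electronic energy in the gas phase.

Two functionals remain, both with the basis set of the optimisation. The first of them is PBE0-D3(BJ)/def2-SVP, which comes out with a barrier of 39.0 kcal/mol in electronic energy above the reactant at its lowest located minimum at PBE0-D3(BJ)/def2-SVP//B3LYP-D3(BJ)/def2-SVP in the gas phase. Its figure for the ends of the step is a reaction energy of 10.9 kcal/mol in electronic energy between the separate, relaxed molecules of the two sides at PBE0-D3(BJ)/def2-SVP//B3LYP-D3(BJ)/def2-SVP in the gas phase. Set against B3LYP-D3(BJ)/def2-SVP, PBE0-D3(BJ)/def2-SVP//B3LYP-D3(BJ)/def2-SVP lowers the barrier, counted from the reactant at its lowest located minimum, by 1.8 kcal/mol, both in electronic energy in the gas phase.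

The last one to ask about is ωB97X-D/def2-SVP, and its single point has a barrier of 41.6 kcal/mol in electronic energy above the reactant at its lowest located minimum at ωB97X-D/def2-SVP//B3LYP-D3(BJ)/def2-SVP in the gas phase. Alongside that comes a reaction energy of 8.7 kcal/mol in electronic energy between the separate, relaxed molecules of the two sides at ωB97X-D/def2-SVP//B3LYP-D3(BJ)/def2-SVP in the gas phase. Set against B3LYP-D3(BJ)/def2-SVP, ωB97X-D/def2-SVP//B3LYP-D3(BJ)/def2-SVP moves the barrier, counted from the reactant at its lowest located minimum, by 0.7 kcal/mol, which counts as about the same, both in electronic energy in the gas phase.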